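Which bonds are new in this step, which are gone, and what sits at its reacting atoms?

In `O=C(C(F)(F)F)[C:4]#[N+:7][S-:2]`, C4 carries a trifluoroacetyl group and is triply bonded to N7. N7 bears a formal positive charge and is joined to S2, a terminal sulfur with a formal negative charge. The partner `C1C[C:3](=[O:6])CCO1` is a six-membered cyclic ketone with an ether oxygen in its ring. In that ketone, C3 is the carbonyl carbon and O6 the carbonyl oxygen, and a methylene group stands on each side of C3. The step as drawn is `O=C(C(F)(F)F)[C:4]#[N+:7][S-:2].C1C[C:3](=[O:6])CCO1>>O=C(C(F)(F)F)[C:4]1=[N:7][S:2][C:3]2(CCOCC2)[O:6]1`. As drawn, from left to right, this step is a 1,3-dipolar cycloaddition of a nitrile sulfide to a carbonyl group.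

The right-hand side holds one molecule, `O=C(C(F)(F)F)[C:4]1=[N:7][S:2][C:3]2(CCOCC2)[O:6]1`. It is a spiro compound: a five-membered ring and a six-membered ring share one carbon. The five-membered ring runs through C4, N7, S2, C3 and O6, and C3 is the shared atom. Two bonds form, C4-O6 and S2-C3. No pair of atoms bonded on the left is parted on the right. O6-C3 drops to a single bond. C4-N7 is a triple bond on the left and a double bond on the right. On the right, N7 and S2 carry no formal charge. S2, bonded only to N7 on the left, now links N7 to C3. O6 links C3 to C4. C3 has four single bonds, to O6, to S2 and to the two methylene carbons.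

A reaction energy is the difference between the separate, relaxed molecules of the two sides; both levels are run on one set of geometries, from B3LYP-D3(BJ)/def2-SVP; electronic energies in the gas phase are used throughout. From B3LYP-D3(BJ)/def2-SVP to B3LYP-D3(BJ)/def2-TZVP this step's reaction energy goes from -34.8 kcal/mol to -31.4 kcal/mol; that is a shift of +3.4 kcal/mol. Within the class, over 63 counted steps, the same change of level shifts the reaction energy by +2.9 kcal/mol in the median, by +2.2 kcal/mol to +3.5 kcal/mol in eight of ten; this step, one of those counted, lies inside that span. As to a further step of the class, the estimate of the reaction energy at B3LYP-D3(BJ)/def2-TZVP is the value at B3LYP-D3(BJ)/def2-SVP plus 2.9 kcal/mol, usually to within 0.7 kcal/mol, as far as that span reaches from the median; that margin is on the change of level alone. Applied to this step, the rule turns -34.8 kcal/mol into -31.9 kcal/mol (plus 2.9 kcal/mol); at B3LYP-D3(BJ)/def2-TZVP the calculation gives -31.4 kcal/mol, 0.5 kcal/mol away, inside the margin.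

How often such an estimate holds was counted on some computed cases of the class; for further cases it may hold less often.

With the geometries unchanged, a better level, ωB97M-V/def2-TZVP, gives this step a reaction energy of -44.3 kcal/mol.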